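The ring in which the bonds change at the saddle point of `COC(=O)[CH:5]=[N+:9]=[N-:2].COC(=O)C[C:1]#[C:3]C>>COC(=O)C[C:1]1=[C:3](C)[N:2]=[N:9][C@@H:5]1C(=O)OC` holds five atoms: C5, N9, N2, C3 and C1. C5 and N2 are the two ends of the diazo unit, linked through N9, and C5 carries the ester group. C1 and C3 are the alkyne carbons: C1 bears the methylene group of the side chain with the second ester, and C3 bears the methyl group. C5-C1 and N2-C3 are the two new bonds. C5-N9 drops to a single bond. C1-C3, a triple bond in the alkyne, is a double bond in the product, which carries a ring of five atoms.

The step drawn here, read from left to right, is a 1,3-dipolar cycloaddition of a diazo compound to an alkyne.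

The saddle point is s-trans: the non-reacting carbonyl group on C5 has its oxygen on the side of its bond to C5 away from the double bond C5-N9. This structure and the minima on both sides were optimised at B3LYP-D3(BJ)/def2-SVP, and every other level is a single point on those geometries. Here the level is B3LYP-D3(BJ)/def2-SVP in the gas phase, energies are told in electronic energy and a barrier is measured from the separated molecules, save where something else is named. What does each single point do to the barrier, and how high is the barrier at each level?

The first single point keeps the functional of the optimisation and takes another basis set. Going from B3LYP-D3(BJ)/def2-SVP to B3LYP-D3(BJ)/6-31G(d)//B3LYP-D3(BJ)/def2-SVP, in electronic energy in the gas phase, lowers the barrier, counted from the separated molecules, by 1.2 kcal/mol. The second and third use another functional, each with a basis set of its own. Going from B3LYP-D3(BJ)/def2-SVP to M06-2X/6-31G(d)//B3LYP-D3(BJ)/def2-SVP, in electronic energy in the gas phase, raises the barrier, counted from the separated molecules, by 3.1 kcal/mol. Going from B3LYP-D3(BJ)/def2-SVP to M06-2X/def2-TZVP//B3LYP-D3(BJ)/def2-SVP, in electronic energy in the gas phase, raises the barrier, counted from the separated molecules, by 7.7 kcal/mol. The fourth and fifth return to the basis set of the optimisation, each with a functional of its own. Going from B3LYP-D3(BJ)/def2-SVP to PBE0-D3(BJ)/def2-SVP//B3LYP-D3(BJ)/def2-SVP, in electronic energy in the gas phase, moves the barrier, counted from the separated molecules, by 0.2 kcal/mol: the two values count as about the same. Going from B3LYP-D3(BJ)/def2-SVP to ωB97X-D/def2-SVP//B3LYP-D3(BJ)/def2-SVP, in electronic energy in the gas phase, raises the barrier, counted from the separated molecules, by 4.1 kcal/mol.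

Now the barriers themselves, in the same order of levels. Keeping the structures of the saddle point and of the minima on both sides as B3LYP-D3(BJ)/def2-SVP gave them, the barrier in electronic energy above the separated molecules in the gas phase is 12.9 kcal/mol at B3LYP-D3(BJ)/def2-SVP, 11.7 kcal/mol at B3LYP-D3(BJ)/6-31G(d), 16.0 kcal/mol at M06-2X/6-31G(d), 20.6 kcal/mol at M06-2X/def2-TZVP, 12.7 kcal/mol at PBE0-D3(BJ)/def2-SVP and 17.0 kcal/mol at ωB97X-D/def2-SVP.

What about the step from end to end? The level of the optimisation yields a reaction energy that comes to -49.4 kcal/mol in electronic energy between the separate, relaxed molecules of the two sides at B3LYP-D3(BJ)/def2-SVP in the gas phase, and the first single point yields a reaction energy that comes to -52.8 kcal/mol in electronic energy between the separate, relaxed molecules of the two sides at B3LYP-D3(BJ)/6-31G(d)//B3LYP-D3(BJ)/def2-SVP in the gas phase. The second and third single points yield a reaction energy that comes to -54.1 kcal/mol in electronic energy between the separate, relaxed molecules of the two sides at M06-2X/6-31G(d)//B3LYP-D3(BJ)/def2-SVP in the gas phase and a reaction energy that comes to -45.6 kcal/mol in electronic energy between the separate, relaxed molecules of the two sides at M06-2X/def2-TZVP//B3LYP-D3(BJ)/def2-SVP in the gas phase. The fourth and fifth yield a reaction energy that comes to -57.6 kcal/mol in electronic energy between the separate, relaxed molecules of the two sides at PBE0-D3(BJ)/def2-SVP//B3LYP-D3(BJ)/def2-SVP in the gas phase and a reaction energy that comes to -55.3 kcal/mol in electronic energy between the separate, relaxed molecules of the two sides at ωB97X-D/def2-SVP//B3LYP-D3(BJ)/def2-SVP in the gas phase.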